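In the reaction `N[O:7][C:4](N)=O.C[CH:9]=[CH2:1]>>C[C@H:9]([O:7]N)[CH2:1][C:4](N)=O`, C1-C4 forms, C9-O7 forms and C4-O7 breaks. The class of this step gathers steps that start from two molecules, drawn from a public data set and recomputed alike, in each of which, as here, a carbon-carbon bond forms, a carbon-oxygen bond forms, a carbon-oxygen bond breaks and a carbon-carbon double bond becomes a single bond. Membership goes by the changing bonds and by which of them share an atom, not by what else the molecules bear; the largest member has 10 non-hydrogen atoms. One molecule is a short open chain: an amino nitrogen sits on O7, O7 sits on C4, and C4 carries a second amino group and a doubly bonded oxygen. The other molecule is propene, in which C9 bears the methyl group and one hydrogen, and C1 is the methylene end with two hydrogens. Neither molecule carries a formal charge as drawn, and neither contains a ring. The break parts the carbonyl carbon from the oxygen that holds the amino nitrogen. The new carbon-carbon bond joins the methylene end of propene to that carbonyl carbon. The new carbon-oxygen bond places the oxygen on the carbon that bears the methyl group. C9-C1 drops to a single bond. At the saddle point the reacting atoms C1, C4, O7 and C9 form a ring of four atoms. In the product C4 is an amide carbon bonded to C1, and C9 is a stereocentre bearing the methyl group, one hydrogen, O7 and C1. Gas phase, electronic energies, barriers from the separated molecules; the geometries come from B3LYP-D3(BJ)/def2-SVP. The barrier of this step: 50.8 kcal/mol at B3LYP-D3(BJ)/def2-SVP; 56.7 kcal/mol at ωB97M-V/def2-TZVP; the move, +5.9 kcal/mol. The 179 steps of its class computed alike show +5.3 kcal/mol in the median for that change, eight of ten between +2.7 kcal/mol and +9.2 kcal/mol: this step lies inside that span. For a next step computed alike expect the barrier at ωB97M-V/def2-TZVP within 3.9 kcal/mol of its barrier at B3LYP-D3(BJ)/def2-SVP plus the class's median: the sum lay that near in eight of ten or more of the steps counted. Taken as it is, this step's barrier at B3LYP-D3(BJ)/def2-SVP misses the one at ωB97M-V/def2-TZVP by 5.9 kcal/mol; adding the median gives 56.1 kcal/mol and leaves 0.6 kcal/mol: within the allowance. The 179 steps counted include this step.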